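This case begins at the reactant end of the path, with the two partners as drawn: `O[CH-:6][NH+:1]=[CH2:8].C[C@@:3]1(O)C[C@H:5]1O>>C[C:3]1(O)C[CH:5](O)[CH2:8][NH:1][CH:6]1O`. One partner, `[CH2:8]=[NH+:1][CH-:6]O`, is built on a chain of three atoms, C8, N1 and C6. N1 carries a formal positive charge and is doubly bonded to the methylene end, C8. C6 carries a formal negative charge, a hydrogen and a hydroxy group. The other partner, `C[C@@:3]1(O)C[C@H:5]1O`, contains a three-membered ring. Its ring atoms are C3, which bears a methyl group and a hydroxy group, C5, which bears a hydrogen and a hydroxy group, and a methylene carbon.

The drawn product, `C[C:3]1(O)C[CH:5](O)[CH2:8][NH:1][CH:6]1O`, contains a six-membered ring with one nitrogen in it. Reading round that ring from N1, one passes C6, C3, the methylene carbon, C5 and C8, and returns to N1. C6 keeps its hydroxy group, C3 keeps its methyl and hydroxy groups, and C5 keeps its hydroxy group. The formal charges on N1 and C6 are gone from the drawn product. Two bonds form and one breaks: C3-C6 is a new bond, C5-C8 is a new bond, and C3-C5 breaks. C3 and C5, bonded to each other in the drawn reactant, are no longer bonded to each other in the drawn product, and the three-membered ring is opened.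

Three questions stand open. How high is the climb? Where on the path does the transition state lie? And do C3-C6 and C5-C8 change together or one after the other?

Two conventions come in here. Energies are given in electronic energy at B3LYP-D3(BJ)/def2-SVP in the gas phase, unless something else is named, and a barrier is counted from the complex of the two partners. Throughout, by bond order is meant the Wiberg bond order in the IAO basis, by charge the IAO charge.

Three distances are the thing to watch: C3-C6 and C5-C8, where the new bonds form, and C3-C5, the ring bond that breaks. At 3% of the stretch of the path in which the bonds change the electronic energy at B3LYP-D3(BJ)/def2-SVP in the gas phase is 30.6 kcal/mol above the complex of the two partners, with C3-C6 at 2.72 Å (bond order 0.02), C5-C8 at 2.76 Å (0.04), C3-C5 at 1.75 Å (0.82).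

The next place to look is the top of the climb. The transition state comes at 29% of the stretch of the path in which the bonds change. Its height comes out as a barrier of 48.6 kcal/mol in electronic energy above the complex of the two partners at B3LYP-D3(BJ)/def2-SVP in the gas phase. Beside it stands a barrier of 54.1 kcal/mol in electronic energy above the complex of the two partners at ωB97M-V/def2-TZVP//B3LYP-D3(BJ)/def2-SVP in the gas phase. Judged by how far the bond changes have come, the transition state is early.

Beyond the saddle point, the same three distances and their bond orders are again what there is to look at in the molecule. At 51% of the stretch of the path in which the bonds change the electronic energy at B3LYP-D3(BJ)/def2-SVP in the gas phase is 34.9 kcal/mol above the complex of the two partners, with C3-C6 at 2.36 Å (bond order 0.52), C5-C8 at 2.33 Å (0.60), C3-C5 at 2.27 Å (0.16). The point at 51% of that stretch is not the path's end: its energy stands 102.9 kcal/mol above the minimum at the product end of the path. The calculation gives a -68.0 kcal/mol reaction energy in electronic energy between the minima at the two ends of the path at B3LYP-D3(BJ)/def2-SVP in the gas phase.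

What, finally, of the order of the two new bonds, C3-C6 and C5-C8? Along the path C5-C8 and C3-C6 change together.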